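Student: How high is the barrier when `C=CC(=C)C` adds to `O=C1CCC=C1Br`, and what does that number depend on?

Tutor: Look at the drawn structures to begin with. In the diene `C[C:7]([CH:9]=[CH2:6])=[CH2:5]`, C7 carries a methyl group, and C5 and C6 are the two methylene ends. In `O=C1CC[CH:3]=[C:8]1Br`, C8 carries the bromine and is joined to the carbonyl carbon of a five-membered ring, while C3 has one hydrogen and a ring methylene as neighbour. C6-C8 forms and C5-C3 forms. C9-C7 rises to a double bond, and C6-C9, C7-C5 and C8-C3 each drop to a single bond. The product is `CC1=CC[C@]2(Br)C(=O)CC[C@@H]2C1`. At the exo transition state the reacting atoms form a ring of six.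

The forecaster reasoned that the conjugated ketone should make the climb easier than for a plain alkene. It reasoned that the bromine at C8 and the quaternary carbon made there should add a cost again. For the reaction energy the forecaster argued that two pi bonds traded for two sigma bonds should release much energy, and that the new ring fusion and the lost conjugation between alkene and ketone should take some of it back.

Before any energy, the convention: barriers are counted from the separated molecules; unless something else is named they are given in electronic energy, in the gas phase, at ωB97M-V/def2-TZVP//B3LYP-D3(BJ)/def2-SVP. For this saddle point the calculation gives a barrier in electronic energy above the separated molecules at ωB97M-V/def2-TZVP//B3LYP-D3(BJ)/def2-SVP in the gas phase that comes to 21.6 kcal/mol. The blind forecast of 22.0 kcal/mol for the barrier in electronic energy above the separated molecules at ωB97M-V/def2-TZVP//B3LYP-D3(BJ)/def2-SVP in the gas phase came out 0.4 kcal/mol too high, which counts as a hit. The product side lies at a reaction energy of -45.0 kcal/mol in electronic energy between the separate, relaxed molecules of the two sides at ωB97M-V/def2-TZVP//B3LYP-D3(BJ)/def2-SVP in the gas phase. On that quantity, the blind forecast of -36.0 kcal/mol for the reaction energy in electronic energy between the separate, relaxed molecules of the two sides at ωB97M-V/def2-TZVP//B3LYP-D3(BJ)/def2-SVP in the gas phase came out 9.0 kcal/mol too high.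

Now change the starting point of the count. The two partners form a complex, and from there one finds a barrier in electronic energy above the complex of the two partners at ωB97M-V/def2-TZVP//B3LYP-D3(BJ)/def2-SVP in the gas phase that comes to 25.2 kcal/mol.

Next the level of theory, on the same geometries: with the saddle point and the minima on both sides kept as optimised at B3LYP-D3(BJ)/def2-SVP, the barrier in electronic energy above the separated molecules in the gas phase comes to 14.6 kcal/mol at B3LYP-D3(BJ)/def2-SVP, 18.6 kcal/mol at B3LYP-D3(BJ)/def2-TZVP, 21.3 kcal/mol at M06-2X/def2-TZVP and 21.6 kcal/mol at ωB97M-V/def2-TZVP. Against the geometry's own level, going from B3LYP-D3(BJ)/def2-SVP to B3LYP-D3(BJ)/def2-TZVP//B3LYP-D3(BJ)/def2-SVP, in electronic energy in the gas phase, raises the barrier, counted from the separated molecules, by 3.9 kcal/mol. Likewise, going from B3LYP-D3(BJ)/def2-SVP to M06-2X/def2-TZVP//B3LYP-D3(BJ)/def2-SVP, in electronic energy in the gas phase, raises the barrier, counted from the separated molecules, by 6.7 kcal/mol.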